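The forecaster thought first of two pi bonds closing to a small ring, and it reasoned that such a thermal closure would lack a good orbital pathway in the ground state. The barrier should therefore be high, the forecaster argued. But what is being joined to what? The reaction is `C[CH:1]=[CH2:5].C[C:8](N)=[O:7]>>C[C:8]1(N)[O:7][CH:1](C)[CH2:5]1`, and partner A is `[CH2:5]=[CH:1]C`, which bears C1 and C5, and partner B is `C[C:8](N)=[O:7]`, which bears O7 and C8. As drawn, C8-C5 forms and O7-C1 forms, and the product `C[CH:1]1[CH2:5][C:8](C)(N)[O:7]1` is a ring of four atoms. C8 carries an amino group and a methyl group; C1 carries a methyl group; C5 is the methylene end.

From these groups the forecaster reasoned about how lopsided the saddle point would be. The amino lone pair was thought to feed into the carbonyl group, and the forecaster inferred that C8 would be a blunted electrophile beside an oxygen enriched in electrons. The methyl group on C1 should let a developing positive charge rest there, the forecaster argued, so that C5 would act as the nucleophile. The forecaster concluded that C8-C5 should be the shorter contact, and that O7-C1 would be the longer one. On the position of the saddle point the forecaster reasoned that the barrier would come from the forbidden closure rather than from a product-like rearrangement. It should then be central, the forecaster judged, with both pi bonds expected to be partly given up.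

What has to be known before anything else? The geometry of the saddle point. It is a true one, with a single imaginary frequency of 998i cm-1, and the reacting atoms form a ring of four atoms there. The carbon-carbon contact comes out as C8-C5 at 2.12 Å at the transition state. The forecast of 2.05 Å for C8-C5 was 0.07 Å too short, which counts as a hit. And the contact from oxygen? The optimised structure has O7-C1 at 1.88 Å. On that distance, the forecast of 2.25 Å for O7-C1 was 0.37 Å too long. The guess that C8-C5 would be the shorter contact does not hold: O7-C1 is the shorter one.

A length alone does not tell how much bonding is there, and a measure has to be fixed: by bond order is meant the Wiberg bond order in the IAO basis, by charge the IAO charge, at B3LYP-D3(BJ)/def2-SVP. By that measure the bond order of C8-C5 at the transition state, 0.36, and that of O7-C1, 0.39, are about the same. The old pi bonds are described by a C1-C5 bond order of 1.26 at the transition state and a C8-O7 bond order of 1.16. How far along is the whole change? In the calculation the two forming bonds have made 40% of their change in bond order on average. As to where the saddle point lies on the path, the blind forecast that the transition state would be central does not hold: the saddle point is early.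

What does it cost to get there? A convention is needed before any energy: energies are given in electronic energy at ωB97M-V/def2-TZVP//B3LYP-D3(BJ)/def2-SVP in the gas phase, unless something else is named, and a barrier is counted from the complex of the two partners. The two molecules must be bent out of their resting shapes, and the electronic distortion energy of partner B at B3LYP-D3(BJ)/def2-SVP in the gas phase, 19.9 kcal/mol, is larger than that of partner A, 13.9 kcal/mol. The climb can also be stated as a barrier of 56.1 kcal/mol in electronic energy above the separated molecules at B3LYP-D3(BJ)/def2-SVP in the gas phase. The product end is reached with a reaction energy in electronic energy between the minima at the two ends of the path at ωB97M-V/def2-TZVP//B3LYP-D3(BJ)/def2-SVP in the gas phase that comes to 10.4 kcal/mol. The remaining quantity is the height of the step itself, for which the computed path has a barrier of 62.3 kcal/mol in electronic energy above the complex of the two partners at ωB97M-V/def2-TZVP//B3LYP-D3(BJ)/def2-SVP in the gas phase. The blind forecast of 52.0 kcal/mol for the barrier in electronic energy above the complex of the two partners at ωB97M-V/def2-TZVP//B3LYP-D3(BJ)/def2-SVP in the gas phase was 10.3 kcal/mol too low.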